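`[H]/N=[C:7](/C=O)[O:1][CH:4]=O`

How does this molecule come apart into two, and what does its barrier look like?

Begin with the ring of four reacting atoms at the saddle point, C7, O1, C4 and H4, in this reaction: `[H]/N=[C:7](/C=O)[O:1][CH:4]=O>>[H]/N=[CH:7]/C=O.O=[C:4]=[O:1]`. The steps of one class all share one pattern of changing bonds between the same elements; in this step a carbon-hydrogen bond forms, a carbon-hydrogen bond breaks, a carbon-oxygen bond breaks and a carbon-oxygen single bond becomes a double bond; the members are steps that start from one molecule, taken from two public data sets and computed anew. Of a structure only the changing bonds, and which of them have an atom in common, decide on membership; 9 non-hydrogen atoms is the largest member's size.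

The reactant is a formate ester. Its central carbon, C7, has three neighbours: a nitrogen joined by a double bond and bearing one hydrogen, the carbon of a formyl group, and the ester oxygen O1. O1 links C7 to C4, the carbon of the formate part, and C4 also holds H4 and a doubly bonded oxygen. H4 is the one hydrogen whose bonds change: the C4-H4 bond breaks and the C7-H4 bond forms. The C7-O1 bond breaks in the same step, and the O1-C4 bond rises to a double bond. C7 now bears the former H4, which gives an imine with an aldehyde group on its carbon. C4 now bears two doubly bonded oxygens, O1 and the one it already held, and forms carbon dioxide.

In this class one molecule passes through the saddle point; level, geometries and harmonic frequencies: B3LYP-D3(BJ)/def2-SVP; an ideal gas, 298.15 K, 1 atm; barriers count from the minimum at the reactant end of the path. The Gibbs free energy of activation is the electronic barrier plus the changes in zero-point energy and thermal enthalpy, plus the entropy term, which is minus the temperature times the change in entropy. A correction of -4.3 kcal/mol leads from this step's barrier of 59.5 kcal/mol in electronic energy to 55.2 kcal/mol in free energy. -0.2 kcal/mol is the entropy term by itself: translation and nearly all rotation of the single molecule carry through to the saddle point unchanged. The class is counted over 63 steps: their median correction is -4.1 kcal/mol, and four in five of them fall between -5.7 kcal/mol and -2.8 kcal/mol; the step told here lies inside that range. To estimate a further step of this class, take 4.1 kcal/mol off its electronic barrier and expect to be within 1.6 kcal/mol, as for at least four in five counted steps. Applied here the rule yields 55.4 kcal/mol, the calculation 55.2 kcal/mol; that leaves 0.2 kcal/mol, which is inside the margin.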